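The cyclohexane ring with its carboxylic acid, the ether oxygen, the benzene ring, the oxadiazole ring and its benzyl group all come through this step untouched. Start and end share one drawing: `c1[c:3]([C:6](=[O:2])[NH:1][c:4]2onc(Cc3ccccc3)n2)[cH:7]cc(O[C@H]2CC[C@@H](C(O)=O)CC2)c1`

I look for what turns, and I find the axis at C6-N1. The step is a rotation about the bond from carbon to nitrogen of an N-aryl amide. On C6 sit O2 and C3. C3 belongs to the benzene ring, opposite the ether oxygen. On N1 sit H1, the amide hydrogen, and C4. C4 is a carbon of the oxadiazole ring, and the benzyl group hangs on the other carbon of that ring. The origin of the energies and coordinates is OrbMol v2, which is a neural network potential. I place the groups on N1 against O2. The side of O2 is held by C4 at the start and by H1 at the end.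

The drawing leaves me some questions. Which way do the groups on N1 pass O2? Does N1 fold as it turns? Does the axis bond stretch? Does the benzene ring stay put? How tall is the hill?

I take the torsions first. At the start the torsion O2-C6-N1-H1 is about 165°, at the transition state 71°, at the end about 15°. The torsion angle O2-C6-N1-C4 passes from about -5° through -62° in the transition structure to about -150°. At the transition state both groups on N1 lean toward O2, one on each face of the carbonyl plane. Now I look at N1 itself. The total of the bond angles around N1 reads about 345° at the saddle, against 359° at the start and 358° at the end. Then I go through the bonds. C6-N1 passes from 1.40 Å through 1.46 Å at the transition state to 1.41 Å. C6-O2 comes to 1.20 Å at the saddle point, against 1.21 Å at the start and 1.21 Å at the end. C6-C3 moves from 1.49 Å at the start to 1.47 Å in the transition state and to 1.48 Å at the end. Now the benzene side. C6-C3 turns as well on the way. At the start the tilt about C6-C3, counted from flat, is about 25°, at the transition state about 5°, at the end about 35°.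

OrbMol v2 approximates ωB97M-V in def2-TZVPD. I turn to the energies now. The zero is the starting minimum, in gas-phase electronic energy. On the way up I read off an 8.4 kcal/mol barrier. The path started from a single starting conformer. The second minimum sits 1.0 kcal/mol above the first. I also write down 7.4 kcal/mol for the reverse step. One last route stays on my page. Just one of the two ways over the top was followed.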